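Here is the catalytic step I mentioned: `[RhH2+:6]<-1<-2(<-[OH]C)(<-[P:1](CC[P:5]1(C(C)C)C(C)C)(C(C)C)C(C)C)<-[CH2:3]=[CH:4]2[C@@H]1CC(C(O)=O)=C[C@@H](OC(C)C)[C@@H]1NC(C)=O>>[RhH+:6]<-1(<-[OH]C)([C@H:4]([C@H]2[C@@H](NC(=O)C)[C@H](OC(C)C)C=C(C2)C(O)=O)[CH3:3])<-[P:1](C(C)C)(CC[P:5]1(C(C)C)C(C)C)C(C)C`. Both energies and geometries were computed with a neural network potential, OrbMol v2. Read the drawing from the carboxylic acid end and walk towards the metal. The acid sits on a ring double bond in a six-membered ring, the next carbon along carries an isopropoxy group, and the one after it carries an acetamide nitrogen. The following ring carbon holds C4, which is doubly bonded to the end carbon C3, and that pair sits side-on on Rh6. Arrows in the drawing mark ligand atoms that lend electrons to the metal, and neighbouring carbons with arrows are held side-on as one unit. At the start Rh6 holds bis(diisopropylphosphino)ethane and methanol. Rh6 also holds H6 and a second hydride. The whole is a cation with one charge, taken without a counterion. At the start the alkene is already lined up with the bond from Rh6 to H6. The step is a hydride shift from a cationic rhodium dihydride to the end carbon of a bound alkene. C3-H6 forms while Rh6-H6 and Rh6-C3 turn into an agostic contact.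

A forecaster was given the kind of step, the drawing and a short note on the start, and no number. It reasoned that the electron-poor metal gave the alkene little back-donation, leaving it only loosely held, and that the step needed just a short rotation, with H6 sliding onto C3 while C4 tightened onto the metal. Hydride shifts on cationic metals struck it as easy, and it judged that the round orbital of a hydride could bond in two directions at once, which pointed to a low barrier. The isopropyl groups and the branched ring substituent on C4 seemed to add some strain, raising that barrier slightly without changing the picture. It judged the step downhill, trading a weak alkene hold and a metal-hydrogen bond for a carbon-hydrogen bond and a metal-carbon bond, though the crowded, unsaturated alkyl product limited the gain. A low barrier on a downhill step pointed it to an early saddle point, with the bond from the metal to H6 stretched only a little.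

The energies come first, then the lengths. OrbMol v2 was fitted to ωB97M-V/def2-TZVPD; a small network taught at this level on like steps corrected its electronic energies. Zero-point energy is missing from the electronic energies, and a hydrogen moves in this step. The scale is gas-phase electronic energy, from the starting form. The step climbs over an activation barrier of 4.3 kcal/mol. The barrier is that of one starting conformer. Forms with the ligands rearranged were not computed. On the barrier the forecaster offered 6.0 kcal/mol, which is 1.7 kcal/mol too high. The end lies 1.2 kcal/mol below the start. For end minus start the guess was -9.0 kcal/mol, 7.8 kcal/mol too low.

Now the bonds around the moving hydrogen, starting with the one it leaves. Rh6-H6 is 1.57 Å at the start, 1.61 Å at the saddle point and 1.82 Å at the end. The guess for Rh6-H6 at the saddle point, 1.67 Å, turned out 0.06 Å too long. Rh6-C3 reads 2.23 Å at the saddle point, against 2.26 Å at the start and 2.30 Å at the end. At the transition state C4-C3 reads 1.41 Å; it is 1.37 Å at the start and 1.49 Å at the end. C4 stays on the metal throughout. Rh6-C4 runs from 2.15 Å in the transition state to 2.06 Å at the end. The phosphorus atoms of the chelate come next. Rh6-P1 is 2.27 Å at the start, 2.31 Å at the transition state and 2.37 Å at the end. Rh6-P5 moves from 2.42 Å through 2.36 Å at the transition state to 2.27 Å. Last comes the new bond. At the end C3-H6 reads 1.19 Å. The drawing omits it, but at the end H6 and C3 are still held by Rh6, an agostic contact. The saddle-point length of C3-H6 is left out, as the method fixes it less well.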